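Student: Which bonds change in this step, where along the path do they change, and how high is the climb?

Tutor: Let us begin with the drawing, `COC[C@H:2](C)[CH2:1][O:7][C:4](SC)=[S:3]>>COC[C:2](C)=[CH2:1].CS[C:4](=[O:7])[SH:3]`. C2 carries a methyl group, a methoxymethyl group and H2, and it is joined to C1. C1 is a methylene carbon bonded to O7, and O7 sits on C4, which also holds the thione sulfur S3 and a methylthio group. As drawn, from left to right, this step is a Chugaev elimination. As drawn, H2-S3 forms, while H2-C2 and C1-O7 break. In the same drawing, C2-C1 rises to a double bond, O7-C4 rises to a double bond and C4-S3 drops to a single bond. At the transition state the reacting atoms form a ring of six atoms.

Now, what might one foresee from these structures alone? The forecaster reasoned that H2 on the tertiary carbon C2 should be somewhat weakened. It expected the methylthio group on C4 to make S3 a decent acceptor for H2. The forecaster judged that the step would still need considerable heat. It argued that the hydrogen motion would lead in a cyclic transfer of this kind. It therefore expected H2-C2 to change before H2-S3. It concluded that the transition state would lie near the middle of the path and that a single continuous stage would run through one transition state.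

For the walk along the path, what follows is electronic energy at B3LYP-D3(BJ)/def2-SVP in the gas phase wherever nothing else is named, with each barrier counted from the minimum at the reactant end of the path. The bond orders are of Wiberg's kind, in the IAO basis. Look at H2 and at C1-O7: at 24% of the stretch of the path in which the bonds change the electronic energy at B3LYP-D3(BJ)/def2-SVP in the gas phase is 25.5 kcal/mol above the minimum at the reactant end of the path, with H2-S3 at 2.07 Å (bond order 0.08), H2-C2 at 1.09 Å (0.84), C1-O7 at 1.50 Å (0.85).

Where does the transition state lie? The transition state lies at 65% of the stretch of the path in which the bonds change.

How high is the climb to that point? The calculation gives a barrier in electronic energy above the minimum at the reactant end of the path at ωB97M-V/def2-TZVP//B3LYP-D3(BJ)/def2-SVP in the gas phase that comes to 45.5 kcal/mol. Beside it stands a barrier in electronic energy above the minimum at the reactant end of the path at B3LYP-D3(BJ)/def2-SVP in the gas phase that comes to 39.8 kcal/mol. The blind forecast of 32.0 kcal/mol for the barrier in electronic energy above the minimum at the reactant end of the path at B3LYP-D3(BJ)/def2-SVP in the gas phase lies 7.8 kcal/mol under the calculated value.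

How far have the bond changes come at the transition state? The blind forecast that the transition state would be central holds: judged by how far the bond changes have come at the transition state, 43% on average (under 40% early, over 60% late), the transition state is central; the per cent of the stretch says where it lies on the way, which is another measure.

Do H2-C2 and H2-S3 change together or one after the other? The blind forecast that H2-C2 would change before H2-S3 along the path does not hold: along the path H2-C2 and H2-S3 change together. For these two bonds to H2, H2-C2 reaches half of its change at 70% of the stretch of the path in which the bonds change, and H2-S3 reaches half of its change at 72% of that stretch. Turning to C1-O7, C1-O7 reaches half of its change at 60% of that stretch. So the guess that the hydrogen motion would lead does not hold: C1-O7 reaches half of its change before either bond to H2.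

As to the shape of the path, the blind forecast that the path would run in one stage holds: the path runs in one stage.

Return now to H2 and to C1-O7: at 75% of the stretch of the path in which the bonds change the electronic energy at B3LYP-D3(BJ)/def2-SVP in the gas phase is 35.5 kcal/mol above the minimum at the reactant end of the path, with H2-S3 at 1.52 Å (bond order 0.66), H2-C2 at 1.54 Å (0.25), C1-O7 at 2.13 Å (0.15). At 75% of that stretch the path is not yet at its end: the energy there lies 28.0 kcal/mol above the minimum at the product end of the path. The step has a 7.5 kcal/mol reaction energy in electronic energy between the minima at the two ends of the path at B3LYP-D3(BJ)/def2-SVP in the gas phase.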